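What can be trusted before any calculation is the drawing: `N#CC[C:5]#[N+:2][S-:7].C[N:1]=[CH2:6]>>C[N:1]1[S:7][N:2]=[C:5](CC#N)[CH2:6]1`. Here partner A is `N#CC[C:5]#[N+:2][S-:7]`, which bears N2, C5 and S7, and partner B is `[CH2:6]=[N:1]C`, which bears N1 and C6. On C5 sits a methylene group that carries a cyano group. C5 is triply bonded to N2, which bears a formal positive charge, and S7, with a formal negative charge, ends the chain. In the other molecule, C6 is an unsubstituted methylene end, doubly bonded to N1, and N1 carries a methyl group. The step drawn here, read from left to right, is a 1,3-dipolar cycloaddition of a nitrile sulfide to an imine. This way round is one of two ways in which these two partners could add; calculation alone does not settle which way such partners take in an experiment.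

Two bonds form, C5-C6 and S7-N1. C6-N1 drops to a single bond, and C5-N2, triple in the drawing, is double in the product. The product, `CN1CC(CC#N)=NS1`, holds a five-membered ring. None of this says what the path looks like, and each point has to be asked in turn.

How long are the new bonds at the transition state? The optimised structure has C5-C6 at 2.13 Å and S7-N1 at 2.67 Å at the transition state. And how do those compare with the finished bonds? The ring has C5-C6 measuring 1.53 Å at the product end of the path and S7-N1 measuring 1.75 Å. What motion carries the structure across the saddle point? The calculation finds a single imaginary frequency of 363i cm-1, and of the stretching of the two forming bonds in the imaginary mode, C5-C6 makes up 82%.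

How far has each bond come? A yardstick is needed to ask this: the bond orders are of Wiberg's kind, in the IAO basis and the charges are IAO charges, at B3LYP-D3(BJ)/def2-SVP. In this structure, the bond order of C5-C6 at the transition state, 0.34, is larger than that of S7-N1, 0.26. Counted as a share of the whole change, C5-C6 stands at 35% of its change in bond order at the transition state and S7-N1 stands at 27% of its change in bond order. What of the two bonds that give up order? The same structure has a bond order of 2.11 for C5-N2 and a bond order of 1.65 for C6-N1. Where does that place the saddle point between the two ends? Here on average the two forming bonds stand at 31% of their change in bond order, and this is an early transition state. How many stages are there? In the calculation, the path has a single stage. Does charge pass between the molecules on the way up? At this point partner A has given up 0.05 e of charge at the transition state, and partner B has taken up 0.05 e of charge at the transition state.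

Only now can energies be weighed, and their terms need stating: the level is ωB97M-V/def2-TZVP//B3LYP-D3(BJ)/def2-SVP in the gas phase, the energies are given in electronic energy and a barrier is counted from the separated molecules, unless something else is named. How high is the climb? The step has a 13.1 kcal/mol barrier at ωB97M-V/def2-TZVP//B3LYP-D3(BJ)/def2-SVP in the gas phase, in electronic energy, above the separated molecules. And where does it end? The computed answer is a reaction energy of -46.5 kcal/mol at ωB97M-V/def2-TZVP//B3LYP-D3(BJ)/def2-SVP in the gas phase, in electronic energy, between the separate, relaxed molecules of the two sides.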